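Which ring of atoms carries the bond changes at the saddle point of `O=[C:5]=[NH:3].CN[CH:6]([NH2:9])[CH3:7]>>O=[C:5]([NH2:3])[CH3:7].[H]/[N:9]=[CH:6]/NC`? In this step a carbon-carbon bond forms, a hydrogen-nitrogen bond forms, a carbon-carbon bond breaks, a hydrogen-nitrogen bond breaks, a carbon-nitrogen single bond becomes a double bond and a carbon-nitrogen double bond becomes a single bond; the steps of its class, steps that start from two molecules, taken from a public data set and computed anew, all share this pattern of bonds between the same elements. For the class it counts which bonds change and which of them share an atom, nothing else in the molecules; no member has more than 10 non-hydrogen atoms.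

Which atoms make up that ring? At the saddle point the reacting atoms form a ring of six: C5, C7, C6, N9, H9 and N3, in that sequence around it.

What are the two molecules? One is isocyanic acid, `[NH:3]=[C:5]=O`, whose carbon C5 has a double bond to oxygen and a double bond to N3, and N3 bears one hydrogen. The other is a diamine, `CN[CH:6]([CH3:7])[NH2:9]`. Its carbon C6 bears one hydrogen, the methyl group C7, a methylamino group and the amino nitrogen N9, and H9 is one of the two hydrogens on N9.

Which bonds change between these atoms? C6-C7 breaks and C7-C5 forms. N9-H9 breaks and N3-H9 forms. C6-N9 rises to a double bond, and C5-N3 drops to a single bond.

What is new in the products? One product is acetamide, `[CH3:7][C:5]([NH2:3])=O`: C5 now bears the methyl group C7, and N3 bears two hydrogens. The other product is a formamidine, `[H]/[N:9]=[CH:6]/NC`: C6 now bears a double bond to N9, and N9 keeps one hydrogen.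

In this class two molecules meet at the saddle point; level, geometries and harmonic frequencies: B3LYP-D3(BJ)/def2-SVP; ideal gases, 298.15 K, 1 atm each; barriers count from the separated molecules. Zero-point energy, thermal enthalpy and entropy all change on the way up; the first two changes, and minus the temperature times the third, make the electronic barrier a free energy of activation. +11.8 kcal/mol: that is the correction of this step, whose barrier is 52.0 kcal/mol in electronic energy and 63.8 kcal/mol in free energy. By itself the entropy term is +12.2 kcal/mol: two molecules that moved freely are one unit at the saddle point, and that motion is now vibration. 91 steps of the class are counted: their median correction is +10.5 kcal/mol, and four of five run from +8.4 kcal/mol to +11.7 kcal/mol; this step's correction lies over that range. The rule to carry over: electronic barrier plus 10.5 kcal/mol gives the barrier in free energy, within 2.1 kcal/mol for at least four in five counted steps. On this step the rule predicts 62.5 kcal/mol, the calculation finds 63.8 kcal/mol, 1.3 kcal/mol away, inside the margin; the margin is the greater distance from the median to an end of the range, so a step past the end nearer the median may still fall inside it. On the same geometries the more reliable ωB97M-V/def2-TZVP gives this step an electronic barrier of 60.5 kcal/mol.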